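Which groups sit next to the metal in this step? Here it is, an iridium hydride complex beside a bicyclic ketal ketone: `C[C@H]1C[C:5](=[O:4])[C@@H]2O[C@@]1(C)OC2(C)C.[IrH+:7]<-1<-2<-3<-45(<-[NH2:1]CC[N:3]5S(=O)(=O)C)<-[c]5([c]4(C)[c]1(C)[c]3([c-]25C)C)C>>C[C@H]1C[C@@H:5]([OH:4])[C@@H]2O[C@@]1(C)OC2(C)C.[Ir+:7]1<-2<-3<-4<-5(<-[c]6(C)[c]2(C)[c-]5([c]4(C)[c]36C)C)[N:3](CC[NH:1]1)S(=O)(=O)C`. The ligands on Ir7 at the start include pentamethylcyclopentadienyl and a mesylated ethylenediamine. The charges drawn on the metal and on its ring cancel, and the complex is neutral. Ir7 also holds H7, N1 holds H1, and C5 carries O4 as the ketone. The step is the reduction of a carbonyl group by an iridium hydride and the amine bound beside it. As the drawing has it, C5-H7 and O4-H1 form, and Ir7-H7 and N1-H1 break. A neural network potential named OrbMol v2 produced energies and structures. At the start and at the end the two drawn molecules make up one complex.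

The forecaster was given the structures, the type of step, the method and a remark on the start, but no number. The forecaster reasoned that the methylated ring pushed density onto a saturated, electron-rich iridium and made H7 strongly hydridic, while the mesyl group on N3 weakened that nitrogen as a donor and acidified H1 a little. It took the start to be an encounter complex with O4 held by a hydrogen bond from H1, which placed the barrier on a preorganised minimum. It pictured a concerted but asynchronous step, hydride ahead of proton through one closed ring, with H1 following at little extra cost once O4 had gained charge. The oxygen on the carbon beside C5 seemed to make C5 more electrophilic, and the change at C5 from flat to tetrahedral seemed able to relieve ring strain, against a small cost from the bridgehead and gem-dimethyl bulk on one face, and it settled on a modest barrier. It judged the amido product stabilised by donation from nitrogen to iridium and perhaps by a hydrogen bond from the new alcohol to N1, with the lost hydride costing about what the carbinol gained, which left the step slightly uphill. It placed the saddle fairly early to central, with the metal-hydride bond only modestly stretched and the new carbon-hydrogen contact still long.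

How far has the hydride travelled? In the reactant form Ir7-H7 is 1.59 Å, at the saddle point 1.86 Å, and the guess for Ir7-H7 at the saddle point, 1.72 Å, lay 0.14 Å too short. C5-H7 is 1.25 Å at the saddle and 1.10 Å in the product form, and the guess for C5-H7 at the transition state, 1.55 Å, ended up 0.30 Å too long. The hydride still bridges metal and carbon at the transition state, nearer to carbon, while the proton is on the move. What about the proton? N1-H1 is 1.02 Å in the reactant form and 1.21 Å at the saddle. In the product form O4-H1 reads 0.97 Å. The saddle-point length of O4-H1 is left out, as the method fixes it less well. What shape does the moving pair take? The angle Ir7-H7-C5 is 152° at the transition state, and the angle N1-H1-O4 measures 162° at the saddle point. What happens to the carbonyl? O4-C5 is 1.22 Å in the reactant form, 1.33 Å at the saddle point and 1.42 Å in the product form. And the nitrogens on the metal? In the reactant form Ir7-N1 is 2.15 Å, at the transition state 2.10 Å, in the product form 1.96 Å, and in the reactant form Ir7-N3 is 2.11 Å, at the transition state 2.08 Å, in the product form 2.03 Å.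

OrbMol v2 was fitted to ωB97M-V/def2-TZVPD, and a small network taught at this level on like steps corrected the electronic energies. Zero-point energy is not part of the electronic energies, and a hydrogen moves in this step. Values are gas-phase electronic energy, measured from the starting form. The path climbs to a saddle point 20.9 kcal/mol above the start. The barrier starts from a single conformer and arrangement of the partners, and a lower one is not ruled out. The guess of 9.0 kcal/mol for the barrier was 11.9 kcal/mol too low. The second minimum sits 5.4 kcal/mol above the first, which leaves 15.5 kcal/mol for the reverse step. On the end minus the start the forecaster said 2.0 kcal/mol, which is 3.4 kcal/mol too low.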